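A: Every bond stays in place across this step, and each group hangs from the same atom at both ends. Here is the molecule: `c1([CH2:4][N:5]2[CH2:7][CH2:1][CH:6]([n:3]3nc4c(cccc4)n3)[CH2:2][CH2:8]2)nnc(o1)-c1cc(c(cc1)C)Br`.

B: I'll read it from the middle. The saturated ring runs from N5 through C7, C1, C6, C2 and C8, then closes back on N5. N5 is its only nitrogen, and C6 sits across the ring from it.

A: C6 carries a benzotriazole, attached through N3, the middle nitrogen of its triazole ring. N5 carries C4, a methylene leading to an oxadiazole. That oxadiazole bears a phenyl ring with a methyl group and a bromine on neighbouring carbons.

B: No bond forms or breaks: this is a piperidine ring moving out of its chair. The moving stretch is C8-C2-C6-C1-C7-N5, and both side groups ride along on it.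

A: Both energies and geometries are those of OrbMol v2, which is a neural network potential.

B: The drawing leaves the directions open. Which way do the groups on C6 and N5 point at the start?

A: In the chair, N3 on C6 is equatorial and C4 on N5 is axial.

B: Does an axial group on N5 settle which chair lies lower?

A: A chair with an axial group need not be the lower of the ring's two chairs.

B: And what does the ring fold into along this path?

A: From the chair the ring goes over to a boat-like form.

B: How deep is the ring's pucker at each stage?

A: At the saddle point the total pucker of the ring comes to 0.54 Å; it is 0.56 Å in the chair and 0.71 Å in the boat-like form.

B: Does N5 itself change shape as the ring folds?

A: The total of the bond angles around N5 is about 335° in the chair, 338° at the transition state and about 340° in the boat-like form.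

B: How much energy does the fold take?

A: Gas-phase electronic energy is meant, measured from the starting form, unless said otherwise. The path crosses a saddle point 9.9 kcal/mol above the start in electronic energy, and the calculation gives 10.5 kcal/mol as the free energy of activation at 298 K (low modes treated after Grimme). The path began from one initial conformer.

B: Where does the boat-like form land?

A: The second minimum sits 6.0 kcal/mol above the first in electronic energy. In free energy at 298 K the end lies at 6.2 kcal/mol against the start. That leaves 3.9 kcal/mol in electronic energy for the reverse step.

B: Which level of theory stands behind these figures?

A: The potential imitates ωB97M-V with def2-TZVPD.

B: Does the path carry on to the other chair?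

A: This is the first leg of a ring inversion; the way on to the other chair was not computed.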